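Student: How high is the barrier for the step `N[C:6](=O)[C:2](O)(CC[CH:9]=[CH2:5])[OH:1]>>N[C:6](=O)[CH:9](CC[C:2](O)=[O:1])[CH3:5]`, and what does its transition state look like?

Tutor: Let us start with what a forecaster had in hand before any number existed. It saw the two drawn structures, the reactant `C=CCCC(O)(O)C(N)=O` and the product `CC(CCC(=O)O)C(N)=O`, along with the bonds that change. It saw no energy, no length and no bond order from the calculation.

Read the structures with me. C2 carries two hydroxyl groups, the carbamoyl carbon C6 and a chain of two methylene groups that ends in the alkene C9-C5. One hydroxyl group is O1 with H1. In the product, the former H1 sits on C5, which is now a methyl carbon. C6 is bonded to C9. C2 has become the carbon of a carboxylic acid group with O1 as its carbonyl oxygen. So two bonds form, C5-H1 and C9-C6. Two bonds break, O1-H1 and C2-C6. The reacting atoms O1, H1, C5, C9, C6 and C2 close a ring of six atoms at the transition state.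

Now the forecast. The forecaster reasoned that four bond changes happening at once would be costly. It thought that breaking a carbon-carbon single bond would add to the cost. It also argued that the chain of two methylene groups would force a bicyclic arrangement at the saddle point, and so it expected a high barrier. On the look of the transition state, the forecaster reasoned that the new carbon-carbon bond should form as the old one breaks, and it therefore expected a central transition state. It pictured both carbon-carbon contacts to C6 as stretched, with the forming contact expected to be the longer of the two.

Then the calculation, beginning with geometry. The forming carbon-carbon contact is the place to look at the saddle point, and the optimised structure has C9-C6 measuring 2.19 Å at the transition state, against C9-C6 measuring 1.53 Å at the product end of the path. For this contact, the blind forecast of 2.20 Å for C9-C6 at the transition state was 0.01 Å too long, which counts as a hit. The bond from C6 to the old partner comes next: the structure shows C2-C6 measuring 1.91 Å, against C2-C6 measuring 1.55 Å at the reactant end of the path. The blind forecast of 2.10 Å for C2-C6 at the transition state was 0.19 Å too long.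

The hydrogen is the other part of the ring. In flight between oxygen and carbon, it has O1-H1 measuring 1.33 Å and C5-H1 measuring 1.29 Å. The saddle point carries a single imaginary frequency of 1411i cm-1. Within that mode, of the stretching of the four forming and breaking bonds in the imaginary mode, O1-H1 makes up 53%, and of the stretching of the four forming and breaking bonds in the imaginary mode, C5-H1 makes up 45%.

How far has each bond come? A word on definitions: the bond orders are of Wiberg's kind, in the IAO basis and the charges are IAO charges, at B3LYP-D3(BJ)/def2-SVP. For the two bonds to hydrogen, O1-H1 has made 59% of its change in bond order at the transition state, and C5-H1 has made 53% of its change in bond order. For the two carbon-carbon bonds, C2-C6 has made 45% of its change in bond order, and C9-C6 has made 31% of its change in bond order. Over the whole set, on average the four forming and breaking bonds stand at 47% of their change in bond order. As to where the saddle point lies along the way, the blind forecast that the transition state would be central holds: the transition state is central.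

The charges on the hydrogen and on the carbon that receives it can be followed as well. H1 goes from a charge of 0.35 e on H1 at the reactant end of the path to a charge of 0.25 e on H1 at the transition state. C5 goes from a charge of -0.30 e on C5 at the reactant end of the path to a charge of -0.43 e on C5 at the transition state.

Finally the energies, which need a convention: energies are given in electronic energy at M06-2X/def2-TZVP//B3LYP-D3(BJ)/def2-SVP in the gas phase, unless something else is named, and a barrier is counted from the minimum at the reactant end of the path. Across the step, the computed profile yields a reaction energy of -24.8 kcal/mol in electronic energy between the minima at the two ends of the path at M06-2X/def2-TZVP//B3LYP-D3(BJ)/def2-SVP in the gas phase. The height of the saddle point was evaluated with three functionals. One gives a barrier in electronic energy above the minimum at the reactant end of the path at B3LYP-D3(BJ)/def2-SVP in the gas phase that comes to 61.6 kcal/mol. A second gives a barrier in electronic energy above the minimum at the reactant end of the path at ωB97M-V/def2-TZVP//B3LYP-D3(BJ)/def2-SVP in the gas phase that comes to 69.1 kcal/mol. The third yields a barrier in electronic energy above the minimum at the reactant end of the path at M06-2X/def2-TZVP//B3LYP-D3(BJ)/def2-SVP in the gas phase that comes to 70.0 kcal/mol. On that height, the blind forecast of 45.0 kcal/mol for the barrier in electronic energy above the minimum at the reactant end of the path at M06-2X/def2-TZVP//B3LYP-D3(BJ)/def2-SVP in the gas phase was 25.0 kcal/mol too low.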